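`C[C:6]([O:4][C:5](C)(C)[CH2:2]O)=[CH2:7]`

Start with what hangs on the atoms that react. C6 carries a methyl group and a double bond to C7, a bare methylene end, and it also holds O4. On the other side of O4 sits C5, a carbon with no hydrogen on it, bearing two methyl groups and C2, the carbon of a hydroxymethyl group. The hydroxyl on C2 is the one other functional group in the molecule, and neither structure as drawn contains a ring. The step as drawn is `C[C:6]([O:4][C:5](C)(C)[CH2:2]O)=[CH2:7]>>C/[C:6](=[O+:4]/[C-:5](C)C)[CH2:7][CH2:2]O`.

Reading across the arrow, C2-C7 forms and C5-C2 breaks, so the hydroxymethyl group leaves C5 and ends up on C7. C6-C7 drops to a single bond, and C6 is drawn with a double bond to O4. The right-hand side carries charges that the left-hand side lacks: O4 is drawn positive and C5 negative, and C5 keeps its two methyl groups and O4. C6 keeps its methyl group, and no hydrogen changes place.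

Before any energy, take the reasoning of a forecaster who saw only these drawings. The forecaster reasoned that a carbanion next to a positive oxygen should sit very far above the neutral enol ether. It thought that the two methyl groups on C5 should push electron density toward the negative centre. The forecaster pictured the hydroxymethyl group travelling from C5 to C7 as a carbanion-like unit. The forecaster concluded that the barrier should be the energy of the product plus an extra for the cyclic arrangement. It reasoned that a step this uphill should have a late transition state that looks like the high-energy product. The forecaster expected C5-C2 to be largely stretched and broken ahead of much bond making at C2-C7. The forecaster reasoned that no neutral resting point would exist between the two ends, and it expected one continuous climb in a single stage.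

Now to the calculation, and the ground rules for reading it. What follows is electronic energy at B3LYP-D3(BJ)/def2-SVP in the gas phase wherever nothing else is named, with each barrier counted from the minimum at the reactant end of the path. By bond order is meant the Wiberg bond order in the IAO basis.

Two things deserve watching along the path: the gap between C2 and C7, where the new bond has to appear, and the bond between C5 and C2, which has to go. Take a look near the start of the stretch where these bonds change. 2% into the stretch of the path in which the bonds change, the electronic energy at B3LYP-D3(BJ)/def2-SVP in the gas phase stands at 32.9 kcal/mol above the minimum at the reactant end of the path; C2-C7 is 2.60 Å long (bond order 0.02), C5-C2 is 1.84 Å long (0.88).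

Next comes the question any chemist asks of a step: where on the path is the top of the hill? The transition state lies at 61% of the stretch of the path in which the bonds change. The blind forecast that the transition state would be late does not hold: judged by how far the bond changes have come, the transition state is central.

How much energy does it take to get up there? The calculation gives a 79.7 kcal/mol barrier in electronic energy above the minimum at the reactant end of the path at B3LYP-D3(BJ)/def2-SVP in the gas phase. Beside it stands an 88.3 kcal/mol barrier in electronic energy above the minimum at the reactant end of the path at ωB97M-V/def2-TZVP//B3LYP-D3(BJ)/def2-SVP in the gas phase. The blind forecast of 65.0 kcal/mol for the barrier in electronic energy above the minimum at the reactant end of the path at B3LYP-D3(BJ)/def2-SVP in the gas phase lies 14.7 kcal/mol under the calculated value.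

Now take the bond being lost and the bond being made, one at a time. C5-C2 is half changed at 51% of the stretch of the path in which the bonds change, and C2-C7 is half changed at 62% of that stretch. For the sequence of these two bonds, the blind forecast that C5-C2 would change before C2-C7 along the path has the numbers leaning in its favour: they put C5-C2 ahead, though not by enough on every measure for a firm call.

One more look at the same two bonds, this time on the far side of the top. 97% into the stretch of the path in which the bonds change, the electronic energy at B3LYP-D3(BJ)/def2-SVP in the gas phase stands at 63.7 kcal/mol above the minimum at the reactant end of the path; C2-C7 is 1.67 Å long (bond order 0.90), C5-C2 is 2.61 Å long (0.06). At 97% of that stretch the path is not yet at its end: the energy there lies 16.8 kcal/mol above the minimum at the product end of the path. The calculation finds a reaction energy in electronic energy between the minima at the two ends of the path at B3LYP-D3(BJ)/def2-SVP in the gas phase that comes to 46.9 kcal/mol. The blind forecast that the path would run in one stage holds: the path has a single stage. On the same geometries the more reliable ωB97M-V/def2-TZVP gives this step a reaction energy of +58.1 kcal/mol.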